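A forecaster working blind sees the structures, the bonds that change, the level, the medium and the question asked. What stays hidden is every energy, length, bond order and charge of the calculation. What lies open is the drawn step, `C[C:9](=[O:8])[C@@H:7](c1ccco1)[SiH3:5]>>C/[C:9]([O:8][SiH3:5])=[CH:7]\c1ccco1`. The step drawn here, read from left to right, is a 1,3-shift of a silyl group from carbon to oxygen. On the left, C7 carries the silyl group and a furan ring and is joined to the carbonyl carbon C9, which also bears a methyl group. On the right, the silyl group sits on O8, and the furan ring stays on C7. Si5-O8 forms and Si5-C7 breaks, while C7-C9 rises to a double bond and C9-O8 drops to a single bond.

From the structures the forecaster reasoned that the silyl group must pass through a cyclic arrangement with silicon bound to C7 and O8 at once. It thought that silicon would tolerate this roughly trigonal-bipyramidal situation reasonably well. Stretching the strong silicon-carbon bond was thought to keep the barrier up. C7 should take on carbanion-like character as that bond stretched. The furan ring should then spread this charge into its pi system, and that help should lower the energy of the transition state. The forecaster argued that the strong new silicon-oxygen bond would make the step exothermic, and that this would moderate the barrier. The forecaster judged that one figure for the barrier would capture this balance. It reasoned that the silicon-oxygen bond would already be fairly well formed at the transition state. It expected the silicon-carbon bond to be stretched well beyond its normal length. The breaking bond should be longer and softer than the forming one, so the forecaster concluded that both partial bonds would be about equally far along in relative terms. It concluded that the transition state would lie roughly midway along the path.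

The geometry comes next, starting with the bond that leaves silicon's old partner behind. The optimised reactant has Si5-C7 measuring 1.93 Å at the reactant end of the path. The saddle point has Si5-C7 measuring 2.26 Å at the transition state. The forecast of 2.25 Å for Si5-C7 came out 0.01 Å too short, which counts as a hit. Attention then moves to the oxygen side of the silyl group. The optimised product has Si5-O8 measuring 1.68 Å at the product end of the path. The saddle point itself holds Si5-O8 measuring 1.94 Å at the transition state. On this distance, the forecast of 1.95 Å for Si5-O8 came out 0.01 Å too long, which counts as a hit.

How far have the bonds come at that point? By bond order is meant the Wiberg bond order in the IAO basis, by charge the IAO charge, at B3LYP-D3(BJ)/def2-SVP. Around silicon the calculation finds Si5-O8 with a bond order of 0.44 at the transition state and Si5-C7 with a bond order of 0.39. Along the chain from C7 through C9 to O8, the computed structure has C7-C9 with a bond order of 1.27 and C9-O8 with a bond order of 1.41. Si5-O8 has made 54% of its change in bond order, and Si5-C7 has made 54% of its change in bond order. As to the place of the saddle point on the path, the blind forecast that the transition state would be central holds: this is a central transition state. The path runs in one stage.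

The charges on the migrating silicon and on the oxygen that receives it can be read as pairs. For Si5 the pair is a charge of 0.64 e on Si5 at the reactant end of the path and a charge of 0.74 e on Si5 at the transition state. For O8 the pair is a charge of -0.40 e on O8 at the reactant end of the path and a charge of -0.48 e on O8 at the transition state.

There remain the energies. What follows is electronic energy at ωB97M-V/def2-TZVP on geometries from B3LYP-D3(BJ)/def2-SVP in the gas phase wherever nothing else is named, with each barrier counted from the minimum at the reactant end of the path. Between the two ends, the calculation places a reaction energy in electronic energy between the minima at the two ends of the path at ωB97M-V/def2-TZVP//B3LYP-D3(BJ)/def2-SVP in the gas phase that comes to -10.2 kcal/mol. The way to the saddle point presents a barrier of 23.9 kcal/mol in electronic energy above the minimum at the reactant end of the path at ωB97M-V/def2-TZVP//B3LYP-D3(BJ)/def2-SVP in the gas phase. The blind forecast of 32.0 kcal/mol for the barrier in electronic energy above the minimum at the reactant end of the path at ωB97M-V/def2-TZVP//B3LYP-D3(BJ)/def2-SVP in the gas phase came out 8.1 kcal/mol too high.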